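Read the groups off the drawing of `COc1ccc(-[c:5]2[n:8][n:4][n:2](C)[n:1]2)o1>>COc1ccc([C:5]#[N+:1][N-:2]C)o1.[N:8]#[N:4]`: C5 carries a furan ring, and N2 carries a methyl group. The step drawn here, read from left to right, is a loss of dinitrogen from a 2-substituted tetrazole to a nitrile imine.

What exactly is the molecule on the left, `COc1ccc(-[c:5]2[n:8][n:4][n:2](C)[n:1]2)o1`? Its tetrazole is a five-membered ring of one carbon and four nitrogens. Within that ring, C5 is bonded to N8 and N1, N2 to N1 and N4, and N4 to N8. The furan ring is attached to C5 through a carbon next to the furan oxygen, and the other carbon next to that oxygen bears a methoxy group.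

Which bonds are gone? C5-N8 breaks and N2-N4 breaks, and the ring opens into two separate molecules. Which bonds are new? You will find that every bond between reacting atoms on the right joins a pair of atoms that are neighbours in the tetrazole ring.

What do you have on the right? One molecule is dinitrogen, `[N:8]#[N:4]`, with N4 and N8 joined by a triple bond. The other is the nitrile imine, `C[N-:2][N+:1]#[C:5]c1ccc(OC)o1`. Here C5 is joined to N1 by a triple bond, and N1 is joined to N2 by a single bond. N1 bears a formal positive charge, and N2 bears a formal negative charge.

The comparison is of electronic energies in the gas phase; one set of geometries, optimised at B3LYP-D3(BJ)/def2-SVP, serves both levels; a reaction energy is the difference between the separate, relaxed molecules of the two sides. This step's reaction energy reads 19.6 kcal/mol at B3LYP/def2-SVP and 23.2 kcal/mol at B3LYP-D3(BJ)/def2-SVP; the shift is +3.6 kcal/mol. Over 274 counted steps of this class, the median shift is +3.6 kcal/mol, with eight of ten between +2.9 kcal/mol and +4.3 kcal/mol; among those counted, this step lies inside that span. As to a further step of the class, the reaction energy at B3LYP-D3(BJ)/def2-SVP is estimated as the one at B3LYP/def2-SVP plus 3.6 kcal/mol, allowing 0.7 kcal/mol, that span's farthest reach from its median; it is the shift's spread that the margin measures: how near either level comes to the true value is another matter. On this step 19.6 kcal/mol plus 3.6 kcal/mol gives 23.2 kcal/mol, which is the value computed at B3LYP-D3(BJ)/def2-SVP to the tenth.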